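The question is which bonds change in `Clc1ccc([S@+:2]([CH2-:1])[CH2:6][CH3:8])cc1>>Clc1ccc([S:2][CH3:1])cc1.[CH2:6]=[CH2:8]`, how high the barrier of this step stands, and what to allow for on a next step of its class. In the reactant `[CH2-:1][S@+:2]([CH2:6][CH3:8])c1ccc(Cl)cc1`, sulfur S2 bears a formal positive charge and three carbon groups. The first is the methylene carbon C1, which bears a formal negative charge and two hydrogens. The second is an ethyl group, joined to S2 through C6, with C8 as its methyl end and H8 among the three hydrogens on C8. The third is a benzene ring with chlorine para to S2. As drawn, from left to right, this step is an alpha',beta elimination of a free sulfonium ylide over five centres, the ylide carbon taking the beta hydrogen, giving an alkene and a sulfide. H8-C8 breaks and H8-C1 forms, which carries H8 across to the carbanion carbon. C6-S2 breaks, parting the two ethyl carbons from sulfur, and C8-C6 rises to a double bond. C1 now bears three hydrogens as the methyl group of the sulfide `[CH3:1][S:2]c1ccc(Cl)cc1`, in which S2 is a neutral sulfur with two carbon groups, while C6 and C8 each bear two hydrogens in the alkene `C=C`. Both barriers are electronic energies in the gas phase, counted from the reactant at its lowest located minimum, on geometries from B3LYP-D3(BJ)/def2-SVP. +8.6 kcal/mol: by so much this step's barrier moves from B3LYP-D3(BJ)/def2-SVP, 11.9 kcal/mol, to ωB97M-V/def2-TZVP, 20.5 kcal/mol. Computed alike, 62 steps of its class show a median move of +9.0 kcal/mol; between +7.3 kcal/mol and +10.2 kcal/mol fall eight of ten moves: this step lies inside that span. On a next step computed alike the B3LYP-D3(BJ)/def2-SVP barrier and the class's median together estimate the barrier that ωB97M-V/def2-TZVP would give, allowance 1.7 kcal/mol: among the steps counted the allowance covered eight of ten or more. Before anything is added, this step's two barriers stand 8.6 kcal/mol apart; with the median added the sum reads 20.9 kcal/mol and misses by 0.4 kcal/mol: within the allowance. This step is not among the 62 steps counted.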